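A: The forecaster saw the structures and the bonds that change, and it saw no number from the calculation. This is the step as drawn: `C[Si](C)(C)/[CH:7]=[C:1](Cl)/[CH:2]=[CH:9]\[CH:4]=[CH:3]/[CH3:8]>>C[Si](C)(C)[CH2:7]/[C:1](Cl)=[CH:2]\[CH:9]=[CH:4]/[CH:3]=[CH2:8]`.

B: Read it off for me. Which bonds go, and what else moves?

A: H8-C8 breaks and H8-C7 forms. C8 is a methyl carbon in the reactant, C7 carries the trimethylsilyl group, and C1 carries the chlorine. The chain runs C8, C3, C4, C9, C2, C1, C7. Along it, C8-C3, C4-C9 and C2-C1 rise to double bonds, while C3-C4, C9-C2 and C1-C7 drop to single bonds.

A: As drawn, from left to right, this step is a [1,7]-sigmatropic hydrogen shift.

B: What did the forecaster make of that from the drawing alone?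

A: The forecaster reasoned that the chain must curl into a helix to bring its two ends together. It expected the reactant to be well set up for that coiling.

B: And the balance between the two sides?

A: The forecaster judged that the substituents should matter only modestly. It reasoned that an internal double bond bearing silicon is traded for a terminal vinyl group, and that neither side would be clearly favoured.

B: What did that mean for the saddle point?

A: With no strong driving force, the transition state should be central. Both partial bonds should be stretched to a similar extent, with the breaking bond H8-C8 very slightly shorter than the forming bond H8-C7.

B: And the height of the climb?

A: The forecaster thought that the coiling would cost free energy, and that this cost would set the barrier.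

B: Now the calculation. What are the energies?

A: Unless something else is named, an energy here is a free energy (harmonic, 1 M) at ωB97M-V/def2-TZVP on geometries from B3LYP-D3(BJ)/def2-SVP in the gas phase, and a barrier is counted from the reactant at its lowest located minimum. The step carries a -2.2 kcal/mol reaction energy in free energy (harmonic, 1 M) between the separate, relaxed molecules of the two sides at ωB97M-V/def2-TZVP//B3LYP-D3(BJ)/def2-SVP in the gas phase.

B: How high is the climb between the two sides?

A: The calculation arrives at a barrier in free energy (harmonic, 1 M) above the reactant at its lowest located minimum at ωB97M-V/def2-TZVP//B3LYP-D3(BJ)/def2-SVP in the gas phase that comes to 25.1 kcal/mol. The blind forecast of 27.0 kcal/mol for the barrier in free energy (harmonic, 1 M) above the reactant at its lowest located minimum at ωB97M-V/def2-TZVP//B3LYP-D3(BJ)/def2-SVP in the gas phase lies 1.9 kcal/mol over the calculated value and counts as a hit.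

B: What does the saddle point itself look like?

A: It has a single imaginary frequency of 1453i cm-1.

B: Take H8-C8.

A: The path opens with H8-C8 at 1.11 Å at the reactant end of the path and arrives at H8-C8 at 1.39 Å at the transition state. The forecast of 1.38 Å for H8-C8 is 0.01 Å shorter than the calculated value and counts as a hit.

B: And the other contact, H8-C7?

A: The product end has H8-C7 at 1.10 Å at the product end of the path, against H8-C7 at 1.35 Å at the transition state. The forecast of 1.42 Å for H8-C7 is 0.07 Å longer than the calculated value and counts as a hit.

B: Side by side?

A: H8-C7 at the transition state, 1.35 Å, is shorter than H8-C8, 1.39 Å.

B: Does charge shift on the three atoms involved?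

A: The bond orders are of Wiberg's kind, in the IAO basis and the charges are IAO charges, at B3LYP-D3(BJ)/def2-SVP. For the migrating hydrogen, the path goes from H8 with a charge of 0.14 e at the reactant end of the path to H8 with a charge of 0.16 e at the transition state. The carbon it leaves goes from C8 with a charge of -0.38 e at the reactant end of the path to C8 with a charge of -0.33 e at the transition state. The carbon it reaches goes from C7 with a charge of -0.44 e at the reactant end of the path to C7 with a charge of -0.48 e at the transition state.

B: Then the bond orders. What about the two contacts to hydrogen?

A: The optimised saddle point has a bond order of 0.46 for H8-C7 and a bond order of 0.43 for H8-C8.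

B: And along the carbon chain?

A: The transition state has a bond order of 1.38 for C8-C3, a bond order of 1.42 for C4-C9 and a bond order of 1.42 for C2-C1. Alongside them come a bond order of 1.34 for C1-C7, a bond order of 1.41 for C9-C2 and a bond order of 1.44 for C3-C4.

B: How far have the two contacts come on the way to the product?

A: H8-C7 has covered 49% of the way to its product bond order, and H8-C8 has covered 54% of the way to its product bond order. The two forming and breaking bonds have made 51% of their change in bond order on average. At the transition state, H8-C8 and H8-C7 are about equally far along.

B: What does the motion at the saddle point add?

A: Of the stretching of the two forming and breaking bonds in the imaginary mode, H8-C7 makes up 49%. Along the path the bonds change in one stage.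

B: So where on the path does the transition state sit?

A: The blind forecast that the transition state would be central holds: the transition state is central.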